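Step notes, starting with what sits at the reacting atoms in `[CH3:7][OH:6].COC/[N:2]=[CH:8]/c1ccccc1>>[CH2:7]=[O:6].COC[NH:2][CH2:8]c1ccccc1`. C8 carries a phenyl ring and one hydrogen, H7 not yet among its bonds; N2, its double-bond partner, carries a methoxymethyl group. In the other molecule, C7 carries three hydrogens, H7 being one of them, and O6 carries H6. As drawn, from left to right, this step is an uncatalysed transfer of two hydrogens from an alcohol to an imine. The left side holds methanol, `[CH3:7][OH:6]`, and the imine `COC/[N:2]=[CH:8]/c1ccccc1`. The right side holds formaldehyde, `[CH2:7]=[O:6]`, and the amine `COC[NH:2][CH2:8]c1ccccc1`, a benzyl group and a methoxymethyl group on one nitrogen. H7 passes from C7 to C8: H7-C7 breaks and H7-C8 forms. H6 passes from O6 to N2: O6-H6 breaks and H6-N2 forms. C7-O6 rises to a double bond. C8-N2 drops to a single bond. On the product side, C7 has two hydrogens and O6 has none. C8 has two hydrogens next to the phenyl ring, and N2 has one hydrogen between its two carbon neighbours. All four molecules are drawn neutral. Each reaction energy is taken between the separate, relaxed molecules of the two sides; all energies are electronic energies in the gas phase; the geometries come from B3LYP-D3(BJ)/def2-SVP and stay the same at both levels. The reaction energy of this step is 0.4 kcal/mol at B3LYP-D3(BJ)/def2-SVP, 0.6 kcal/mol at ωB97M-V/def2-TZVP: a shift of +0.2 kcal/mol. For this class (168 counted steps), the same change of level shifts the reaction energy by +1.7 kcal/mol in the median, by +0.2 kcal/mol to +2.8 kcal/mol in eight of ten; this step is among those counted and lies at the lower end of that span. As to a further step of the class, the estimate of the reaction energy at ωB97M-V/def2-TZVP is the value at B3LYP-D3(BJ)/def2-SVP plus 1.7 kcal/mol, usually to within 1.5 kcal/mol (how far that span reaches from its median); such a margin covers the move from one level to the other and says nothing of the error left at the second. This step by the rule: 0.4 kcal/mol plus 1.7 kcal/mol comes to 2.1 kcal/mol, against 0.6 kcal/mol at ωB97M-V/def2-TZVP, 1.5 kcal/mol away, inside the margin.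

How often such an estimate holds was counted on some computed cases of the class; for further cases it may hold less often.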